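For the step `COC(=O)C[CH2:3][S:5][S@:2](C(C)(C)C)=[O:4]>>COC(=O)C[CH:3]=[S:5].CC(C)(C)[S:2][OH:4]`, which bonds change, how do they change along the path, and how high is the barrier?

One bond forms and two break: H3-O4 forms, H3-C3 breaks and S5-S2 breaks. In the reactant `COC(=O)C[CH2:3][S:5][S@:2](C(C)(C)C)=[O:4]`, C3 is a methylene carbon: it carries H3 and S5, and a second methylene group links it to the ester group. S5 is joined to S2, and S2 carries O4 as a doubly bonded oxygen, along with a tert-butyl group. H3 has to pass from C3 to O4, two atoms that are linked through S5 and S2. At the transition state the reacting atoms form a ring of five atoms: H3, C3, S5, S2 and O4. As drawn, C3-S5 rises to a double bond and S2-O4 drops to a single bond. The right-hand side holds the thiocarbonyl compound `COC(=O)C[CH:3]=[S:5]`, in which C3 and S5 remain bonded, and the sulfenic acid `CC(C)(C)[S:2][OH:4]`, in which S2 carries the tert-butyl group and O4, and O4 carries the former H3.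

The step drawn here, read from left to right, is a syn elimination of a thiosulfinate over five centres, giving a thiocarbonyl compound and a sulfenic acid.

Energies are given in electronic energy at B3LYP-D3(BJ)/def2-SVP in the gas phase and a barrier is counted from the minimum at the reactant end of the path, unless something else is named. The bond orders are of Wiberg's kind, in the IAO basis and the charges are IAO charges.

The atoms to watch are H3, C3, O4, S5 and S2. 24% into the stretch of the path in which the bonds change, the electronic energy at B3LYP-D3(BJ)/def2-SVP in the gas phase stands at 8.2 kcal/mol above the minimum at the reactant end of the path; H3-O4 is 1.69 Å long (bond order 0.11), H3-C3 is 1.12 Å long (0.82), S5-S2 is 2.49 Å long (0.63).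

Where does the transition state lie? The transition state comes at 46% of the stretch of the path in which the bonds change. How high is it? In the calculation the climb comes to a 17.3 kcal/mol barrier at B3LYP-D3(BJ)/def2-SVP in the gas phase, in electronic energy, above the minimum at the reactant end of the path. Next to it stands a 27.6 kcal/mol barrier at ωB97M-V/def2-TZVP//B3LYP-D3(BJ)/def2-SVP in the gas phase, in electronic energy, above the minimum at the reactant end of the path.

How far have the forming and breaking bonds come at that point? The three forming and breaking bonds have made 54% of their change in bond order at the transition state, on average: by that measure (under 40% early, over 60% late) it is central; where it lies on the way, in per cent of the stretch, is another measure.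

Do H3-C3 and H3-O4 change together, or one after the other? Along the path H3-C3 and H3-O4 change together. And how do these two bonds stand against each other at the transition state? H3-C3 and H3-O4 are about equally far along at the transition state. Where on the path does S5-S2 reach the midpoint of its change? S5-S2 is half changed at 47% of the stretch of the path in which the bonds change.

Beyond the saddle point, the bonds to read are again H3-O4, H3-C3 and S5-S2. 75% into the stretch of the path in which the bonds change, the electronic energy at B3LYP-D3(BJ)/def2-SVP in the gas phase stands at 11.8 kcal/mol above the minimum at the reactant end of the path; H3-O4 is 1.00 Å long (bond order 0.76), H3-C3 is 1.86 Å long (0.10), S5-S2 is 2.74 Å long (0.22). The path goes on beyond the point at 75% of that stretch: the energy there is still 3.1 kcal/mol above the minimum at the product end of the path. The calculation gives an 8.7 kcal/mol reaction energy at B3LYP-D3(BJ)/def2-SVP in the gas phase, in electronic energy, between the minima at the two ends of the path. Oxidised sulfur needs a larger basis than def2-SVP. On the same geometries the more reliable ωB97M-V/def2-TZVP gives this step a reaction energy of +17.2 kcal/mol.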